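Before any number, what do the drawings settle? `c1ccc([C:9]2=[N:4][C@@H:7](c3ccccn3)[CH2:5]2)cc1` and `FC(F)(F)O[C@H:7]1[CH2:5][C:9](c2ccccc2)=[N:4]1` are both four-membered rings of N4, C5, C7 and C9, with a double bond between C9 and N4 and a phenyl group on C9. The two differ in one place. C7 bears a 2-pyridyl ring in one member and a trifluoromethoxy group in the other. Where does that group stand relative to the reacting atoms? On one of them: C5-C7 breaks in both members, and C7 is an end of that bond. N4-C7 rises to a double bond, C9-N4 drops to a single bond, and C5-C9 gains double-bond character. The open chains are `C=C(/N=C/c1ccccn1)c1ccccc1` and `C=C(/N=C/OC(F)(F)F)c1ccccc1`.

What could be guessed from this alone? The forecaster reasoned that the oxygen of the trifluoromethoxy group should push a lone pair into the loosening C5-C7 bond and then conjugate with the forming imine. The forecaster argued that the 2-pyridyl ring should help through conjugation alone, with overlap still poorly developed at the transition state. The forecaster judged that the three fluorines would blunt the oxygen's help without removing it. The forecaster expected the trifluoromethoxy member to open more easily, and it guessed how wide the gap would be.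

Barriers are counted from the reactant at its lowest located minimum; unless something else is named they are given in electronic energy, in the gas phase, at ωB97M-V/def2-TZVP//B3LYP-D3(BJ)/def2-SVP. The blind forecast that the trifluoromethoxy member would have the lower barrier holds: the barrier in electronic energy above the reactant at its lowest located minimum at ωB97M-V/def2-TZVP//B3LYP-D3(BJ)/def2-SVP in the gas phase for the trifluoromethoxy member, 30.6 kcal/mol, is lower than that for the 2-pyridyl member, 32.7 kcal/mol. As for the width of the gap, the blind forecast of 3.0 kcal/mol for the gap by which the trifluoromethoxy member would lie below the other, both barriers taken in electronic energy above the reactant at its lowest located minimum at ωB97M-V/def2-TZVP//B3LYP-D3(BJ)/def2-SVP in the gas phase, came out 0.9 kcal/mol too large, which counts as a hit. Read from one member to the other, the barrier in electronic energy above the reactant at its lowest located minimum at ωB97M-V/def2-TZVP//B3LYP-D3(BJ)/def2-SVP in the gas phase of the 2-pyridyl member lies 2.1 kcal/mol above that of the trifluoromethoxy member.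

A barrier says nothing yet about the saddle point, which has to be examined on its own. By bond order is meant the Wiberg bond order in the IAO basis, by charge the IAO charge, at B3LYP-D3(BJ)/def2-SVP. The change sits on C7, and the bond to ask about is the one that C7 loses, C5-C7. How far has it come in each member? The share of its change in bond order that C5-C7 has made at the transition state of the trifluoromethoxy member, 47%, and that at the transition state of the 2-pyridyl member, 46%, are about the same. And where on the path does each saddle point stand? The transition state is central in both members.

What charge sits on C7 itself? The charge on C7 at the transition state of the trifluoromethoxy member, 0.21 e, is more positive than that at the transition state of the 2-pyridyl member, 0.04 e. And on C5, the other end of the bond? The charge on C5 at the transition state of the 2-pyridyl member, -0.34 e, is more positive than that at the transition state of the trifluoromethoxy member, -0.37 e.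

That leaves where the step ends. Are the two openings apart in energy once the chains are relaxed? The reaction energy in electronic energy between the separate, relaxed molecules of the two sides at ωB97M-V/def2-TZVP//B3LYP-D3(BJ)/def2-SVP in the gas phase for the trifluoromethoxy member, -1.8 kcal/mol, and that for the 2-pyridyl member, -1.3 kcal/mol, are about the same.

One question remains: what do the two barriers come to at the level used for the geometries? The barrier in electronic energy above the reactant at its lowest located minimum at B3LYP-D3(BJ)/def2-SVP in the gas phase for the trifluoromethoxy member, 27.1 kcal/mol, is lower than that for the 2-pyridyl member, 28.5 kcal/mol.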